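Start with what sits on the reacting atoms in `C[C:8](=[C:7]=N)[N:1]=[O:2]`. C8 carries a methyl group, the nitroso nitrogen N1 and the cumulated carbon C7. C7 is double-bonded on one side to C8 and on the other to a nitrogen that bears a hydrogen. N1 is double-bonded to O2, and O2 has no other neighbour. The chain O2, N1, C8, C7 is therefore open at both ends, with O2 at one end and C7 at the other.

The product is `[H]/N=[C:7]1\[O:2][N:1]=[C:8]1C`. Here C7-O2 forms, and this new bond is the only one made; nothing is broken outright. As drawn, C8-C7 drops to a single bond, C8-N1 rises to a double bond, and N1-O2 drops to a single bond. The double bond from C7 to the outer nitrogen stays where it was and ends up outside the ring, and the methyl group stays on C8. The product ring has four members as drawn. At the saddle point the reacting atoms form a ring of four atoms as well.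

For somebody who wants to use such a result, one barrier is of limited help until it is clear what number other levels give for the very same step. The saddle point and the minima on both sides were optimised at B3LYP-D3(BJ)/def2-SVP in the gas phase; every other level is a single point on those structures. How high is the climb to ring closure? What does leaving out the dispersion term do to it? What does going to each of the other two levels do?

A word on conventions comes before any answer: energies are given in electronic energy at B3LYP-D3(BJ)/def2-SVP in the gas phase, unless something else is named, and a barrier is counted from the minimum at the reactant end of the path.

The dispersion term comes up at once: at B3LYP-D3(BJ)/def2-SVP, in electronic energy, the D3(BJ) dispersion term moves the barrier, counted from the minimum at the reactant end of the path, by 0.1 kcal/mol, which counts as about the same. Next, the change of level: in electronic energy in the gas phase, the change from B3LYP-D3(BJ)/def2-SVP to M06-2X/def2-TZVP//B3LYP-D3(BJ)/def2-SVP raises the barrier, counted from the minimum at the reactant end of the path, by 3.7 kcal/mol. For the remaining level, in electronic energy in the gas phase, the change from B3LYP-D3(BJ)/def2-SVP to ωB97M-V/def2-TZVP//B3LYP-D3(BJ)/def2-SVP moves the barrier, counted from the minimum at the reactant end of the path, by 0.8 kcal/mol, which counts as about the same.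

Now the barriers themselves, in the same order of levels: the barrier in electronic energy above the minimum at the reactant end of the path in the gas phase, always with the saddle point and the minima on both sides as optimised at B3LYP-D3(BJ)/def2-SVP, comes to 11.4 kcal/mol at B3LYP-D3(BJ)/def2-SVP, 11.5 kcal/mol at B3LYP/def2-SVP, 15.1 kcal/mol at M06-2X/def2-TZVP and 12.2 kcal/mol at ωB97M-V/def2-TZVP.

That leaves the question of where the closed ring lies relative to the open chain. At the geometry's own level the calculation finds a reaction energy in electronic energy between the minima at the two ends of the path at B3LYP-D3(BJ)/def2-SVP in the gas phase that comes to -13.8 kcal/mol. With the dispersion term left out, the step has a reaction energy in electronic energy between the minima at the two ends of the path at B3LYP/def2-SVP//B3LYP-D3(BJ)/def2-SVP in the gas phase that comes to -14.0 kcal/mol. The third level in the series yields a reaction energy in electronic energy between the minima at the two ends of the path at M06-2X/def2-TZVP//B3LYP-D3(BJ)/def2-SVP in the gas phase that comes to -17.2 kcal/mol. The fourth returns a reaction energy in electronic energy between the minima at the two ends of the path at ωB97M-V/def2-TZVP//B3LYP-D3(BJ)/def2-SVP in the gas phase that comes to -19.3 kcal/mol.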